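The five-membered ring of `O=[S:8]1(=O)[CH2:1][CH:7]=[CH:9][C@@H:2]1c1ccoc1` contains S8, which carries two oxygen atoms and is bonded to two ring carbons. C1 is a methylene carbon, while C2 bears one hydrogen and a furyl ring. C7 and C9 share the ring's double bond, with C7 bonded to C1 and C9 bonded to C2. The step breaks C1-S8 and C2-S8, and sulfur dioxide leaves as `O=S=O`. C1-C7 rises to a double bond, C9-C2 rises to a double bond, and C7-C9 drops to a single bond, which gives the diene `C=C/C=C/c1ccoc1`.

The forecaster judged the step to be a concerted cheletropic extrusion. The forecaster reasoned that the furyl ring on C2 would weaken C2-S8 as that bond stretches, which should bring the barrier below that of the unsubstituted ring. The forecaster argued that the extrusion should cost energy, since two carbon-sulfur bonds would be traded for one further pi bond. Conjugation between the diene and the furyl ring was expected to make the reaction energy less positive than for the parent ring, though it should still stay positive.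

For the energies that follow, barriers are counted from the reactant at its lowest located minimum; unless something else is named they are given in electronic energy, in the gas phase, at ωB97M-V/def2-TZVP//B3LYP-D3(BJ)/def2-SVP. The calculation finds for this extrusion a barrier in electronic energy above the reactant at its lowest located minimum at ωB97M-V/def2-TZVP//B3LYP-D3(BJ)/def2-SVP in the gas phase that comes to 28.6 kcal/mol. On the height of that saddle point, the blind forecast of 31.0 kcal/mol for the barrier in electronic energy above the reactant at its lowest located minimum at ωB97M-V/def2-TZVP//B3LYP-D3(BJ)/def2-SVP in the gas phase came out 2.4 kcal/mol too high. The overall change comes with a 12.8 kcal/mol reaction energy in electronic energy between the separate, relaxed molecules of the two sides at ωB97M-V/def2-TZVP//B3LYP-D3(BJ)/def2-SVP in the gas phase. The blind forecast of 14.0 kcal/mol for the reaction energy in electronic energy between the separate, relaxed molecules of the two sides at ωB97M-V/def2-TZVP//B3LYP-D3(BJ)/def2-SVP in the gas phase came out 1.2 kcal/mol too high, which counts as a hit.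

The same saddle point can also be quoted in other kinds of energy. Zero-point energy is the vibrational energy that a molecule keeps even at absolute zero. With that term included, the calculation arrives at a barrier in electronic energy with zero-point energy above the reactant at its lowest located minimum at ωB97M-V/def2-TZVP//B3LYP-D3(BJ)/def2-SVP in the gas phase that comes to 27.0 kcal/mol. The next kind is enthalpy, with a barrier in enthalpy above the reactant at its lowest located minimum at ωB97M-V/def2-TZVP//B3LYP-D3(BJ)/def2-SVP in the gas phase that comes to 27.3 kcal/mol. Passing to free energy, the harmonic treatment yields a barrier in free energy (harmonic, 1 atm) above the reactant at its lowest located minimum at ωB97M-V/def2-TZVP//B3LYP-D3(BJ)/def2-SVP in the gas phase that comes to 26.3 kcal/mol. Treating the low modes after Grimme yields a barrier in free energy (low modes after Grimme, 1 atm) above the reactant at its lowest located minimum at ωB97M-V/def2-TZVP//B3LYP-D3(BJ)/def2-SVP in the gas phase that comes to 26.4 kcal/mol. Seen as a shift, going from electronic energy to free energy (low modes after Grimme, 1 atm) at B3LYP-D3(BJ)/def2-SVP in the gas phase lowers the barrier, counted from the reactant at its lowest located minimum, by 2.2 kcal/mol. The remaining variable is the standard state. The harmonic treatment there gives a barrier in free energy (harmonic, 1 M) above the reactant at its lowest located minimum at ωB97M-V/def2-TZVP//B3LYP-D3(BJ)/def2-SVP in the gas phase that comes to 26.3 kcal/mol. The treatment after Grimme gives a barrier in free energy (low modes after Grimme, 1 M) above the reactant at its lowest located minimum at ωB97M-V/def2-TZVP//B3LYP-D3(BJ)/def2-SVP in the gas phase that comes to 26.4 kcal/mol.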